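`CC(=O)N[C:6](CCC/[CH:2]=[CH:4]/[CH:8]=[CH2:9])=[CH2:7]`

The bonds to be made are C9-C7 and C2-C6, and the reaction as drawn is `CC(=O)N[C:6](CCC/[CH:2]=[CH:4]/[CH:8]=[CH2:9])=[CH2:7]>>CC(=O)N[C@@:6]12CCC[C@H:2]1[CH:4]=[CH:8][CH2:9][CH2:7]2`.

The step drawn here, read from left to right, is an intramolecular Diels-Alder reaction.

What is the reactant? It is one open-chain molecule, `[CH2:9]=[CH:8]/[CH:4]=[CH:2]/CCC[C:6](=[CH2:7])NC(C)=O`, an amide whose nitrogen stands on C6. A double bond joins C6 to C7, a methylene end, and a chain of three methylene groups runs from C6 to C2. The four carbons C2, C4, C8 and C9 make up the diene, drawn with its double bonds at C4-C2 and C9-C8, and C9 is the other methylene end.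

What becomes of the bonds? C9-C7 forms between the two methylene ends, and C2-C6 forms between the carbon that bears the amide nitrogen and the diene's inner end of the chain. C7-C6, C4-C2 and C9-C8 each drop to a single bond. C8-C4 rises to a double bond. No pair of bonded atoms comes apart.

What is the product? It is again one molecule, `CC(=O)N[C@:6]12[CH2:7][CH2:9][CH:8]=[CH:4][C@@H:2]1CCC2`, now with two carbon rings, one six-membered and one five-membered, which share a single bond. The shared bond is C2-C6. Both C2 and C6 are stereocentres in the drawing, with a hydrogen on C2.

Throughout this class one molecule becomes another; both reaction energies are taken between the reactant and the product, each at its lowest located minimum, the reactant side's energy being taken off the product side's; the geometries, the harmonic frequencies and the energies all come from one level, B3LYP-D3(BJ)/def2-SVP in the gas phase; free energies are for ideal gases at 298.15 K, each species at 1 atm. This step's reaction energy: -29.9 kcal/mol in electronic energy, -22.9 kcal/mol in free energy; the correction is +7.0 kcal/mol. Zero-point energy and thermal enthalpy give +2.0 kcal/mol of the correction, the entropy term +5.0 kcal/mol. For the 14,077 computed steps of whatever class in which one molecule becomes another, the largest with 26 non-hydrogen atoms, the median of the corrections is 0.0 kcal/mol and four in five fall between -1.7 kcal/mol and +2.8 kcal/mol; a step of an unknown class can go by its electronic reaction energy alone, give or take 2.8 kcal/mol. In this class by itself 360 steps are counted: a median correction of +7.5 kcal/mol, with four in five from +6.3 kcal/mol to +9.1 kcal/mol; the step told here stands inside that range. With the class known, add 7.5 kcal/mol to a further step's electronic reaction energy to get the one in free energy, with a margin of 1.6 kcal/mol, as far as that range reaches from the median; the margins told here describe the correction's spread, not the reaction energy's accuracy. This step by the coarser rule: -29.9 kcal/mol unchanged, against -22.9 kcal/mol from the calculation, a gap of 7.0 kcal/mol, outside that rule's margin of 2.8 kcal/mol. The class's rule, worked likewise: -29.9 kcal/mol plus 7.5 kcal/mol gives -22.4 kcal/mol, 0.5 kcal/mol from the computed -22.9 kcal/mol, inside the class's margin of 1.6 kcal/mol; on this step the class's rule is the closer of the two.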